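The forecaster could see the drawn structures, the bonds that change and what was asked; it could see no number from any calculation. The step on the page is `CS[c:8]1o[cH:7][cH:6][cH:9]1.FC(F)C[CH:1]=[O:3]>>CS[C@@:8]12O[C@@H:7]([CH:6]=[CH:9]1)[O:3][C@H:1]2CC(F)F`. The step drawn here, read from left to right, is a hetero-Diels-Alder reaction of a diene with a heterodienophile. Partner A is `CS[c:8]1[cH:9][cH:6][cH:7]o1`, which bears C6, C7, C8 and C9, and partner B is `[O:3]=[CH:1]CC(F)F`, which bears C1 and O3.

C8 carries the methylthio group and is bonded to the ring oxygen, as is C7. C1 is the aldehyde carbon, O3 is its oxygen, and C1 also carries the difluoroethyl chain. C8-C1 and C7-O3 form, and the ring oxygen ends up as a one-atom bridge. C9-C6 rises to a double bond, while C8-C9, C6-C7 and C1-O3 each drop to a single bond.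

The forecaster reasoned that a furan ring would be a reluctant diene because the step would sacrifice the ring's stabilization. It reasoned that an aldehyde with no acid present would be a weak partner. The forecaster expected a high barrier on these two counts. The forecaster thought the fluorines would help a little by making C1 somewhat more electrophilic. The forecaster reasoned that the methylthio group would be felt mainly at C7. It reasoned that C1 would still have to bond to the substituted carbon C8. C8-C1 was expected to be somewhat long at the transition state because a quaternary centre would be building there. C7-O3 was expected to be comparably advanced since the oxygen would attach to the more activated carbon. The transition state should lie roughly midway along the path.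

Now to the calculation, which locates one saddle point between the two sides, with a single imaginary frequency of 498i cm-1. The path has a single stage.

Next comes the height of the climb. What follows is electronic energy at ωB97M-V/def2-TZVP on geometries from B3LYP-D3(BJ)/def2-SVP in the gas phase, with each barrier counted from the separated molecules, wherever nothing else is named. Keeping the structures of the saddle point and of the minima on both sides as B3LYP-D3(BJ)/def2-SVP gave them, the barrier in electronic energy above the separated molecules in the gas phase is 21.1 kcal/mol at B3LYP-D3(BJ)/def2-SVP, 29.5 kcal/mol at B3LYP/6-31G(d), 26.2 kcal/mol at B3LYP-D3(BJ)/def2-TZVP, 27.3 kcal/mol at ωB97X-D/def2-TZVP and 23.9 kcal/mol at ωB97M-V/def2-TZVP. The blind forecast of 32.0 kcal/mol for the barrier in electronic energy above the separated molecules at ωB97M-V/def2-TZVP//B3LYP-D3(BJ)/def2-SVP in the gas phase was 8.1 kcal/mol too high.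

Across the whole step, the calculation has a reaction energy of -0.5 kcal/mol in electronic energy between the separate, relaxed molecules of the two sides at ωB97M-V/def2-TZVP//B3LYP-D3(BJ)/def2-SVP in the gas phase. Getting the two molecules into shape has its price: the electronic distortion energy of partner A at B3LYP-D3(BJ)/def2-SVP in the gas phase, 30.8 kcal/mol, is larger than that of partner B, 21.9 kcal/mol. Set against that stands an electronic interaction energy of -31.7 kcal/mol between the two distorted partners at the transition state at B3LYP-D3(BJ)/def2-SVP in the gas phase.

Turn now to the carbon-carbon contact. The optimised structure has C8-C1 at 1.87 Å at the transition state, against C8-C1 at 1.58 Å at the product end of the path. The blind forecast of 2.18 Å for C8-C1 at the transition state was 0.31 Å too long.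

On the oxygen side, the same structure has C7-O3 at 1.99 Å, against C7-O3 at 1.45 Å at the product end of the path. The blind forecast of 2.08 Å for C7-O3 at the transition state was 0.09 Å too long, which counts as a hit.

How far have the bonds come at the saddle point? Charges are IAO charges and bond orders are Wiberg bond orders in the IAO basis, at B3LYP-D3(BJ)/def2-SVP. The bond order of C7-O3 at the transition state, 0.38, is smaller than that of C8-C1, 0.59. Around the old ring, the calculation has a C9-C6 bond order of 1.62 at the transition state, a C8-C9 bond order of 1.17 and a C6-C7 bond order of 1.23. The aldehyde keeps a C1-O3 bond order of 1.32. At the transition state, C7-O3 is less advanced than C8-C1. The motion across the saddle point tells the same two bonds apart: C8-C1 makes up 55% of the stretching of the two forming bonds in the imaginary mode, and C7-O3 makes up 45% of the stretching of the two forming bonds in the imaginary mode. In bond order, C8-C1 has made 64% of its change in bond order at the transition state, and C7-O3 has made 42% of its change in bond order. C7-O3 thus lags further behind C8-C1 than the forecaster expected. The two forming bonds have made 53% of their change in bond order on average. The blind forecast that the transition state would be central holds: this is a central transition state.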